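`CC(=O)[N-:4][N+:1](C)=[CH2:3].CO[CH:2]=[CH2:8]`

Put yourself in the forecaster's seat and look at the two drawings with nothing else to hand. Its first thought was that the two molecules would join in one act of ring closure. The forecaster pictured a three-atom unit running from C3 through N1 to N4. It expected that unit to add across the double bond of the other molecule.

Let me fix the names, so that you can follow the labels. In what follows, partner A is `[CH2:3]=[N+:1](C)[N-:4]C(C)=O`, which bears N1, C3 and N4, and partner B is `[CH2:8]=[CH:2]OC`, which bears C2 and C8. What can you read off the drawings yourself? C3 is a methylene carbon, doubly bonded to N1, and N1 carries a methyl group and the formal positive charge. N4 carries the formal negative charge and the acetyl group. On the other molecule, C2 carries the methoxy group and C8 is the terminal methylene carbon. In the product the bond C3-C2 forms and the bond N4-C8 forms, so a five-membered ring closes, made of three carbons and two nitrogens. C3-N1 drops to a single bond and C2-C8 drops to a single bond. The whole reaction, written with its labels, is `CC(=O)[N-:4][N+:1](C)=[CH2:3].CO[CH:2]=[CH2:8]>>CO[C@@H:2]1[CH2:3][N:1](C)[N:4](C(C)=O)[CH2:8]1`.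

How did the forecaster get from there to numbers? The forecaster reasoned that the acetyl group would draw density out of the three-atom unit and make it the better electrophile. It reasoned that the methoxy group would push density toward C8 and leave C2 able to carry some positive charge. In the forecaster's view the two ends were not paired in the most polarised way, so it expected only a moderate difference between the two new bonds. The forecaster thought that N4 and C8 were the more open pair of atoms, and it expected N4-C8 to be the tighter contact at the saddle point. It expected C3-C2 to stay the longer one, since C2 bears the methoxy group.

And the height of the climb? The forecaster judged that the barrier would be kept down by a ring closure that should release energy. It thought that the acetyl group would add something to the barrier by sharing the lone pair on N4. The forecaster concluded that the saddle point would sit about midway between the two ends of the path.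

Now turn to the endo saddle point that the calculation located, and start with geometry. Where does the carbon-carbon contact stand? The optimised structure has C3-C2 at 2.23 Å at the transition state, and the forecast of 2.30 Å for C3-C2 was 0.07 Å too long, which counts as a hit. You can set beside it the finished ring, which shows C3-C2 at 1.54 Å at the product end of the path.

What about the nitrogen end? At the same saddle point you find N4-C8 at 2.24 Å at the transition state. On this distance, the forecast of 2.15 Å for N4-C8 was 0.09 Å too short, which counts as a hit. When the ring is complete, the calculation has N4-C8 at 1.47 Å at the product end of the path.

Next comes the energy, and you need a convention for it. Throughout, energies are given in electronic energy at ωB97M-V/def2-TZVP//B3LYP-D3(BJ)/def2-SVP in the gas phase, unless something else is named, and a barrier is counted from the complex of the two partners. How high is the climb? The computed profile gives a barrier in electronic energy above the complex of the two partners at ωB97M-V/def2-TZVP//B3LYP-D3(BJ)/def2-SVP in the gas phase that comes to 16.5 kcal/mol. The blind forecast of 14.0 kcal/mol for the barrier in electronic energy above the complex of the two partners at ωB97M-V/def2-TZVP//B3LYP-D3(BJ)/def2-SVP in the gas phase was 2.5 kcal/mol too low. Beyond the saddle point the ring closure ends with a -42.1 kcal/mol reaction energy in electronic energy between the minima at the two ends of the path at ωB97M-V/def2-TZVP//B3LYP-D3(BJ)/def2-SVP in the gas phase.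

One question is left: how far along its path does the saddle point lie? Lengths alone are an awkward measure of that, so we count in bond orders. A word on terms: by bond order is meant the Wiberg bond order in the IAO basis, by charge the IAO charge, at B3LYP-D3(BJ)/def2-SVP. For the carbon-carbon bond, C3-C2 stands at 36% of its change in bond order at the transition state. For the nitrogen-carbon bond, N4-C8 stands at 30% of its change in bond order. And on average the two forming bonds stand at 33% of their change in bond order. As to the position, the blind forecast that the transition state would be central does not hold: this is an early transition state.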